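Bonds to make and break, read off `C[C:7](=O)[O:5]/[C:1](C)=[N:4]/c1ccncc1>>C[C:7](=O)[N:4](c1ccncc1)[C:1](C)=[O:5]`: N4-C7 is the new bond, and O5-C7 is the bond that goes. The step drawn here, read from left to right, is a Mumm rearrangement. On the left stands one molecule, an acyl imidate. O5 bridges two carbons. One is C7, the carbonyl carbon of an acetyl group. The other is C1, which carries its own methyl group and is double-bonded to N4. N4 has two bonds to heavy atoms here: the one to C1 and one to a pyridine ring, attached at the ring position opposite the ring nitrogen. On the right stands one molecule again, an isomer of the left one, and it is an imide. N4 now has three carbons on it: C1, C7 and the ring carbon. O5 has lost C7 and is bonded to C1 alone. C1-O5 rises to a double bond. C1-N4 drops to a single bond. C1 is a carbonyl carbon on the right, and both carbonyl groups of the imide hang on N4. Worth remembering for later: the acetyl unit at C7 swaps one partner for another, O5 for N4, and those two atoms are linked through C1, a shift across a chain of three atoms.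

The class is one in which one molecule becomes another; the two reaction energies told here are taken between the reactant and the product, each at its lowest located minimum, as the product side's energy less the reactant side's; the level is B3LYP-D3(BJ)/def2-SVP in the gas phase, for geometries and harmonic frequencies too. This step has an electronic reaction energy of -12.4 kcal/mol; with zero-point energy it stands at -11.9 kcal/mol: a correction of +0.5 kcal/mol. Every vibration keeps some energy even at absolute zero, its zero-point energy; as many molecules leave as entered, and what changes is how stiff the vibrations are. Over all 14,077 computed steps in which one molecule becomes another, whatever their class, none larger than 26 non-hydrogen atoms, the corrections centre on a median of 0.0 kcal/mol, with four in five between -0.9 kcal/mol and +1.8 kcal/mol; for any such step of a class not counted here the electronic reaction energy stands as the estimate; margin 1.8 kcal/mol. In this one class 147 steps are counted: median correction +0.9 kcal/mol, four fifths of them between +0.4 kcal/mol and +1.1 kcal/mol; the step told here stands inside that range. To estimate the reaction energy with zero-point energy of a further step of this class, add 0.9 kcal/mol to its electronic reaction energy and allow 0.5 kcal/mol (how far that range reaches from its median); the margins told here describe the correction's spread, not the reaction energy's accuracy. On this step the coarser rule adds nothing: -12.4 kcal/mol against -11.9 kcal/mol computed, 0.5 kcal/mol apart, inside the coarser rule's margin of 1.8 kcal/mol. With the class known, -12.4 kcal/mol plus 0.9 kcal/mol comes to -11.5 kcal/mol, which leaves 0.4 kcal/mol to the computed -11.9 kcal/mol, inside the class's margin of 0.5 kcal/mol; of the two the class's rule lands nearer.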